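`c1cc(ccc1-c1c2[c:3]([n:9](-[c:8]3[c:7](ccc[cH:1]3)[Cl:4])[n:2]1)[O:6]S(=O)(C[C@@H]2c1cc(c(cc1)Br)C)=O)OC` The walk through this structure starts at the methoxy group, whose oxygen sits on a benzene ring. At its opposite carbon that ring carries a pyrazole, a five-membered aromatic ring with two adjacent nitrogens, N2 and N9. The next pyrazole carbon is shared with a fused six-membered ring. From that carbon the fused ring runs through a stereogenic methine carbon, which bears a second benzene ring with a bromine and a methyl group on neighbouring carbons, then through a methylene group and a sulfonyl sulfur to O6. O6 is bonded to C3, the other shared carbon of the pyrazole. C3 is bonded to N9, and N9 is bonded to C8 of a chlorophenyl ring; the bond N9-C8 is the moving part. No bond forms or breaks: this is the passage of two joined aromatic rings through a common plane. The pyrazole and the chlorophenyl ring are the two partners, and each turns about N9-C8 against the other. A neural network potential named OrbMol v2 supplied coordinates and energies. Of the four atoms beside the axis, N2 is bare, C3 belongs to a fused ring, C1 bears a hydrogen and C7 bears a chlorine. In the flat form C3 lines up with C1, and N2 with C7. The drawing leaves several matters open. How far apart do the ring planes stand at the start, and how far must they swing? Does N9-C8 stretch on the way, and does the angle at N9 open? Which contact comes tightest on each edge, the one with O6 or the one with the chlorine? What does the passage cost in energy, and do the two ends lie level? The angle between the two ring planes goes from about 65° in the form it leaves to 2° in the transition state and to about 65° in the form it reaches. The potential mimics ωB97M-V in def2-TZVPD. N9-C8 goes from 1.42 Å in the form it leaves to 1.43 Å in the transition state and to 1.42 Å in the form it reaches. The angle C3-N9-C8 is 129° in the form it leaves, 130° at the saddle point and 128° in the form it reaches. At the saddle point the torsion angle C3-N9-C8-C7 comes to -177°. On the edge where C3 faces C1, the closest contact at the saddle point is O6···H1 at 2.06 Å. Where N2 passes C7, the nearest approach is N2···Cl4 at 2.84 Å. The zero is the first minimum, with gas-phase electronic energy, except where stated. The passage takes a climb of 8.8 kcal/mol in electronic energy to the saddle point, and the same step carries a barrier of 9.6 kcal/mol in free energy at 298 K, Grimme's treatment of low modes. One starting conformer lies behind the barrier. The end lies at 0.8 kcal/mol in electronic energy against the start, which counts as level. In free energy at 298 K, the end minus the start is 0.6 kcal/mol. Only this passage was computed, not the one that brings C3 past C7.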